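`CCC(=O)c1ccc([C:9]#[N+:2][S-:5])cc1.Br[C:1]#[CH:3]`

Look for two new bonds, C9-C1 and S5-C3, in this reaction: `CCC(=O)c1ccc([C:9]#[N+:2][S-:5])cc1.Br[C:1]#[CH:3]>>CCC(=O)c1ccc(-[c:9]2[n:2][s:5][cH:3][c:1]2Br)cc1`. The step drawn here, read from left to right, is a 1,3-dipolar cycloaddition of a nitrile sulfide to an alkyne.

What stands on the left? The first molecule is a benzene ring with two groups para to each other. One is a propanoyl group, a ketone carbonyl carrying an ethyl chain. The other is the nitrile sulfide unit, attached to the ring through C9. You see C9 triple-bonded to N2, a formal plus charge on N2, and a formal minus charge on S5, which is bonded to N2. The second molecule is bromoacetylene, a two-carbon alkyne: C1 carries the bromine, C3 carries a hydrogen, and C1-C3 is a triple bond.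

What stands on the right? There is one molecule, an isothiazole, and its new ring has five members. Walk round it and you meet C9, N2, S5, C3 and C1, in that order, with C1 joined back to C9. Does any bond break? None does on the drawing: C9-N2 and C1-C3 are both bonds of the ring here, and neither is a triple bond. The formal charges on N2 and S5 are gone. And what sits at the reacting atoms? C9 holds the benzene ring and is bonded to C1, which holds the bromine. S5 is bonded to C3, which holds the hydrogen.

A reaction energy is the difference between the separate, relaxed molecules of the two sides; both levels are run on one set of geometries, from B3LYP-D3(BJ)/def2-SVP; all energies are electronic energies in the gas phase. For this step the calculation gives a reaction energy of -83.3 kcal/mol at B3LYP-D3(BJ)/def2-SVP and of -81.5 kcal/mol at B3LYP-D3(BJ)/def2-TZVP; the shift is +1.8 kcal/mol. Among the 396 steps counted for this class, the median shift is +3.0 kcal/mol, with eight of ten between +1.8 kcal/mol and +4.3 kcal/mol; this step is among those counted and lies at the lower end of that span. Given a further step of the class, the estimate of the reaction energy at B3LYP-D3(BJ)/def2-TZVP is the value at B3LYP-D3(BJ)/def2-SVP plus 3.0 kcal/mol, with a margin of 1.3 kcal/mol, as far as that span reaches from the median; what the margin covers is the shift's spread among the counted steps, not the error of either level. This step by the rule: -83.3 kcal/mol plus 3.0 kcal/mol comes to -80.3 kcal/mol, where B3LYP-D3(BJ)/def2-TZVP gives -81.5 kcal/mol, 1.2 kcal/mol away, inside the margin. With the geometries unchanged, a better level, ωB97M-V/def2-TZVP, gives this step a reaction energy of -90.9 kcal/mol.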